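The question: by which path does the imidate `COc1ccc(/[CH:1]=[CH:8]/[CH2:3][O:5][C:6](=[NH:7])C(Cl)(Cl)Cl)cc1` become the amide `C=C[C@@H](NC(=O)C(Cl)(Cl)Cl)c1ccc(OC)cc1`, in what sequence do its bonds change, and how high is the barrier?

C1 carries the para-methoxyphenyl ring and is doubly bonded to C8. C8 is bonded to C3, a methylene carbon that holds O5. O5 is bonded to C6, which also carries the trichloromethyl group and is doubly bonded to N7, and N7 bears one hydrogen. With its labels the reactant reads `COc1ccc(/[CH:1]=[CH:8]/[CH2:3][O:5][C:6](C(Cl)(Cl)Cl)=[NH:7])cc1`. In the product N7 stands on C1, O5 is a carbonyl oxygen on C6, and C8 and C3 are the two carbons of a terminal alkene. C1 is a stereocentre there, with the aryl ring, the vinyl group, N7 and one hydrogen around it.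

Comparing the two drawings gives the bonds that change. The new bond N7-C1 forms and O5-C3 breaks. C6-O5 rises to a double bond and C3-C8 rises to a double bond, while N7-C6 drops to a single bond and C8-C1 drops to a single bond. At the transition state the reacting atoms C1, C8, C3, O5, C6 and N7 form a ring of six atoms, a chair. The step drawn here, read from left to right, is a [3,3]-sigmatropic rearrangement of an allylic imidate to an amide (the Overman type).

What would one expect from the structures alone? The forecaster reasoned that positive charge would develop over the allyl fragment once the carbon-oxygen bond loosened. It thought that the para-methoxyphenyl group on C1 would stabilize this charge. The forecaster argued that the trichloromethyl group on C6 would make the departing oxygen fragment a good leaving partner. The forecaster concluded that breaking of O5-C3 would run ahead of formation of N7-C1. It also judged that both changes would belong to one concerted event with a single transition state and no intermediate. The forecaster pictured the old bond stretched and the new bond still long at that transition state. It judged that this transition state would be central overall. The forecaster estimated the barrier from the aryl group on the attacked carbon and from the lack of any solvent to help the polarized structure.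

Now the calculation. Barriers are counted from the minimum at the reactant end of the path; unless something else is named they are given in electronic energy, in the gas phase, at B3LYP-D3(BJ)/def2-SVP. The charges are IAO charges and the bond orders are of Wiberg's kind, in the IAO basis.

Two connections deserve attention at each point of the path: the breaking O5-C3 and the forming N7-C1, each with its distance and its bond order. Take a point on the climb. At 23% of the stretch of the path in which the bonds change the electronic energy at B3LYP-D3(BJ)/def2-SVP in the gas phase is 22.5 kcal/mol above the minimum at the reactant end of the path, with N7-C1 at 2.52 Å (bond order 0.07), O5-C3 at 1.76 Å (0.62).

Where does the transition state lie, and how do the two connections stand there? The transition state comes at 47% of the stretch of the path in which the bonds change. At 47% of the stretch of the path in which the bonds change the electronic energy at B3LYP-D3(BJ)/def2-SVP in the gas phase is 27.9 kcal/mol above the minimum at the reactant end of the path, with N7-C1 at 2.30 Å (bond order 0.24), O5-C3 at 2.10 Å (0.28). The blind forecast that the transition state would be central holds: judged by how far the bond changes have come, the transition state is central.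

How high is this saddle point? For the climb to it the calculation gives a barrier of 27.9 kcal/mol in electronic energy above the minimum at the reactant end of the path at B3LYP-D3(BJ)/def2-SVP in the gas phase. Beside it stands a barrier of 33.2 kcal/mol in electronic energy above the minimum at the reactant end of the path at ωB97M-V/def2-TZVP//B3LYP-D3(BJ)/def2-SVP in the gas phase. On height, the blind forecast of 27.0 kcal/mol for the barrier in electronic energy above the minimum at the reactant end of the path at B3LYP-D3(BJ)/def2-SVP in the gas phase lies 0.9 kcal/mol under the calculated value and counts as a hit.

Do the two bonds change together or one after the other? O5-C3 reaches half of its change at 34% of the stretch of the path in which the bonds change, and N7-C1 reaches half of its change at 67% of that stretch. At the saddle point, O5-C3 is further along than N7-C1 at the transition state. As to the sequence, the blind forecast that O5-C3 would change before N7-C1 along the path holds: along the path O5-C3 changes before N7-C1.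

How many stages does the path have? The forecast that the path would run in one stage holds: the path runs in one stage.

What is left of O5-C3, and what has N7-C1 become, at the last point of the stretch told here? At 99% of the stretch of the path in which the bonds change the electronic energy at B3LYP-D3(BJ)/def2-SVP in the gas phase is 7.4 kcal/mol above the minimum at the reactant end of the path, with N7-C1 at 1.58 Å (bond order 0.86), O5-C3 at 2.56 Å (0.02). The point at 99% of that stretch is not the path's end: its energy stands 20.2 kcal/mol above the minimum at the product end of the path. The step has a -12.8 kcal/mol reaction energy in electronic energy between the minima at the two ends of the path at B3LYP-D3(BJ)/def2-SVP in the gas phase.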